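What happens to the atoms in `CC(C)[C:9](=[O:3])[Si:4](C)(C)C>>CC(C)[C:9][O:3][Si:4](C)(C)C`, and what carries over to a further step of the same class?

The bond that has to form is Si4-O3, and the bond that has to break is Si4-C9. The step drawn here, read from left to right, is a 1,2-shift of silicon from carbon to oxygen in an acylsilane. The left side is the acylsilane `CC(C)[C:9](=[O:3])[Si:4](C)(C)C`: C9 is a carbonyl carbon, double-bonded to O3 and singly bonded to Si4 and to the central carbon of an isopropyl group. Si4 carries three methyl groups and has C9 as its fourth partner. The right side is the siloxycarbene `CC(C)[C:9][O:3][Si:4](C)(C)C`, in which Si4 has O3 as its fourth partner and O3 bridges Si4 and C9. C9-O3 drops to a single bond. C9 is drawn as a carbene carbon with two neighbours, O3 and the central carbon of the isopropyl group. Both molecules are drawn neutral, with a formal charge on none of their atoms.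

All energies are electronic energies in the gas phase; both levels are run on one set of geometries, from B3LYP-D3(BJ)/def2-SVP; a reaction energy is the difference between the reactant and the product, each at its lowest located minimum. From B3LYP-D3(BJ)/def2-SVP to B3LYP-D3(BJ)/def2-TZVP this step's reaction energy goes from 30.8 kcal/mol to 27.1 kcal/mol: the reaction energy shifts by -3.7 kcal/mol. In this class, with 105 steps counted, the same change of level shifts the reaction energy by -3.7 kcal/mol in the median, by -4.2 kcal/mol to -3.3 kcal/mol in eight of ten; this step, one of those counted, lies inside that span. For a further step of this class, take 3.7 kcal/mol off the value at B3LYP-D3(BJ)/def2-SVP, and the result estimates that step's reaction energy at B3LYP-D3(BJ)/def2-TZVP, give or take 0.5 kcal/mol (how far that span reaches from its median); the margin is on the shift between the two levels alone, not on how accurate either level is. On this step 30.8 kcal/mol less 3.7 kcal/mol gives 27.1 kcal/mol, which is the value computed at B3LYP-D3(BJ)/def2-TZVP to the tenth.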